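The bonds made and broken stand in `C[C:6]1=[CH:7][C@@H:8]2[C:1](=O)[O:5][C@H:10]1[C:4](Br)=[C:3]2C>>C[c:6]1[cH:7][cH:8][c:3](C)[c:4](Br)[cH:10]1.O=[C:1]=[O:5]`: C8-C1 and C10-O5 break, and no bond forms between atoms that were unbonded.

The step drawn here, read from left to right, is a retro-Diels-Alder loss of carbon dioxide from the bicyclic adduct of a 2-pyrone and an alkyne.

What does the adduct hold? Its bridgeheads are C8 and C10, each bearing one hydrogen. Three bridges of two atoms join them. C7 and C6 form a double bond, with a methyl group on C6. C3 and C4 form a second double bond, with a methyl group on C3 and a bromine on C4. C1 and O5 form the ester bridge, with C1 attached to C8, O5 attached to C10, and a carbonyl oxygen on C1.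

What leaves? The ester bridge departs with its carbonyl oxygen, and O5-C1 rises to a double bond in `O=C=O`.

What is new in `C[c:6]1[cH:7][cH:8][c:3](C)[c:4](Br)[cH:10]1`? The six carbons C6, C7, C8, C3, C4 and C10 now make up a benzene ring. C8-C7, C8-C3, C6-C10 and C10-C4, drawn single in the adduct, gain double-bond character, while C7-C6 and C3-C4 give up their drawn double bonds to the ring. C8 and C10 are now ring carbons, each bearing one hydrogen.

B3LYP-D3(BJ)/def2-SVP, gas phase, for energies, geometries and harmonic frequencies alike; in this class one molecule passes through the saddle point, and both barriers count from the reactant at its lowest located minimum.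

At absolute zero the vibrations still hold energy, the zero-point energy; its change up to the saddle point corrects the electronic barrier.

In electronic energy the barrier is 16.3 kcal/mol, with zero-point energy 14.4 kcal/mol: this step's correction comes to -1.9 kcal/mol.

In the 356 steps counted for this class the median correction is -1.7 kcal/mol, four in five from -1.9 kcal/mol to -1.5 kcal/mol; this step's correction lies at the lower end of that range.

A margin of 0.2 kcal/mol around the electronic barrier less 1.7 kcal/mol took in at least four in five of these steps: keep it for a further step.

Applied here the rule yields 14.6 kcal/mol, the calculation 14.4 kcal/mol; that leaves 0.2 kcal/mol, which is inside the margin.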